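We begin at the reactant end of the path, where every bond is still as drawn on the left of this arrow: `COC(=O)[CH:1]=[N+:5]=[N-:4].CC(C)[C:7]#[CH:3]>>COC(=O)[C@@H:1]1[N:5]=[N:4][CH:3]=[C:7]1C(C)C`.

The step drawn here, read from left to right, is a 1,3-dipolar cycloaddition of a diazo compound to an alkyne.

Let us read the left side slowly. The diazo compound is a chain of three atoms, C1, N5 and N4. C1 carries the ester group and one hydrogen, N5 in the middle bears the formal positive charge, and N4 at the end bears the formal negative charge. In the alkyne, C7 carries the isopropyl group and C3 carries the terminal hydrogen.

Now the right side. Two bonds form, C1-C7 and N4-C3. We trace the new ring on the board, atom by atom: C1 to N5, N5 to N4, N4 to C3, C3 to C7, and C7 back to C1, so a five-membered ring closes. C1-N5 is drawn double on the left and single on the right. C7-C3 is drawn triple on the left and double on the right. C1 ends up bonded to the ester group, one hydrogen, N5 and C7. C7 ends up bonded to C1, C3 and the isopropyl group. C3 ends up bonded to N4, C7 and its hydrogen.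

Two conventions go on the board as we start walking the path. Barriers are counted from the complex of the two partners; unless something else is named they are given in electronic energy, in the gas phase, at B3LYP-D3(BJ)/def2-SVP. The bond orders are of Wiberg's kind, in the IAO basis.

We take the atoms that are to be joined, C1 with C7 and N4 with C3, and see where they stand. The point at 4% of the stretch of the path in which the bonds change has an electronic energy at B3LYP-D3(BJ)/def2-SVP in the gas phase of 13.9 kcal/mol above the complex of the two partners, with 2.62 Å for C1-C7 (bond order 0.06), 2.51 Å for N4-C3 (0.07).

Where does the transition state lie? The transition state lies at 35% of the stretch of the path in which the bonds change.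

How high is the barrier there? The calculation finds a 22.5 kcal/mol barrier above the complex of the two partners, in electronic energy at B3LYP-D3(BJ)/def2-SVP in the gas phase. Beside it stands a 25.0 kcal/mol barrier above the complex of the two partners, in electronic energy at ωB97M-V/def2-TZVP//B3LYP-D3(BJ)/def2-SVP in the gas phase.

How far have the two forming bonds come at that point? Early or late is judged here by the bond orders: on average the two forming bonds have come 29% of their way at the transition state (early under 40%, late over 60%), which makes it early; the place on the way, in per cent of the stretch, is a second measure. Along the path the bonds change in one stage.

Now we return to C1-C7 and N4-C3, the two new bonds of the ring. The point at 99% of the stretch of the path in which the bonds change has an electronic energy at B3LYP-D3(BJ)/def2-SVP in the gas phase of 29.0 kcal/mol below the complex of the two partners, with 1.58 Å for C1-C7 (bond order 0.95), 1.53 Å for N4-C3 (1.03).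

From the point at 99% of that stretch the energy has 10.3 kcal/mol yet to fall to the minimum at the product end of the path. The calculation gives a reaction energy between the minima at the two ends of the path, in electronic energy at B3LYP-D3(BJ)/def2-SVP in the gas phase that comes to -39.3 kcal/mol.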